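Bonds to track, with the reaction as drawn: `C1(NC=C(C(N(c2[c:9]c(OC)cc(C)c2C)C[CH:8]=[CH2:3])=O)[C@H](c2ccc(cc2)F)C1)=O>>c1([c:9]2c(N(C(C3=CNC(C[C@H]3c3ccc(F)cc3)=O)=O)C[C@@H:8]2[CH2:3])c(c(c1)C)C)OC`. C8-C9 forms. C3-C8 turns into a single bond. As drawn, one bond forms and none breaks.

In kind, the step is a five-membered ring closure by an aryl radical on an allyl group.

Now the neighbours, straight from the drawing. C9 is the arene carbon with the radical. One of its ring neighbours carries the methoxy group and the other carries the amide nitrogen. That nitrogen holds the allyl group through its methylene carbon. C8 is the inner alkene carbon and C3 the terminal methylene carbon. The other substituent on nitrogen is a carbonyl group joined to a six-membered ring, which has its own ring amide and a fluorophenyl group. In the product, C3 is a methylene radical carbon bonded to C8, outside the new ring, and C8 is a new stereocentre.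

Open points for later me: how far apart are C8 and C9 in the transition structure? And how much has C3-C8 changed there?

The computed saddle point has C8-C9 at 2.33 Å at the saddle; the product has C8-C9 measuring 1.52 Å at the path's product end. For the alkene carbons, the three structures give C3-C8 of length 1.32 Å at the path's reactant end, C3-C8 at 1.35 Å in the transition state and C3-C8 at 1.49 Å at the product end.

How high is the step, and where does it finish? For every energy below, take the setting: gas-phase free energy (1 atm, 298 K, low modes after Grimme), with barriers counted from the starting minimum. OrbMol v2 (a neural network potential) produced geometries and energies. Closing C8-C9 costs a barrier of 4.4 kcal/mol. The step as a whole carries a reaction energy of -34.3 kcal/mol from start to end of the path. The path began from one initial conformer. The potential imitates ωB97M-V with def2-TZVPD.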